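The step is written `[Au+:3]<-1(<-[C:1](#[C:5]1c1cc(-c2nnc(o2)SCc2ccccc2)cnc1[NH2:2])C)<-[C:4]1N(CCN1c1c(C)cc(cc1C)C)c1c(cc(C)cc1C)C>>[Au:3]([C:5]1c2c(ncc(-c3oc(nn3)SCc3ccccc3)c2)[NH2+:2][C:1]=1C)<-[C:4]1N(c2c(cc(C)cc2C)C)CCN1c1c(cc(C)cc1C)C`. At one end of the structure, a benzylthio group sits on an oxadiazole ring, and that ring is bonded to a pyridine ring. The pyridine carries the amino nitrogen N2 on the carbon beside its ring nitrogen. The adjacent carbon of the pyridine bears the alkyne C5-C1, and a methyl group ends the chain at C1. Au3 holds this alkyne side-on through C1 and C5. At the start Au3 holds a dimesityl imidazolidinylidene carbene. The step is the attack of an ortho heteroatom on an aryl alkyne bound to gold. As drawn, C1-N2 forms while Au3-C1 breaks. After the step, a five-membered ring joins C1, C5 and N2 to the pyridine, Au3 sits on C5, and the drawing places the positive charge on N2. The source of both energies and geometries is a neural network potential named OrbMol v2. The complex bears a single positive charge, and no counterion was included.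

The forecaster was given the drawing, the kind of step, the method and a note on the starting form, and no number. The forecaster took the side-on gold cation to make the alkyne electrophilic, and judged that the strongly donating saturated carbene tempered this somewhat while stabilising the vinyl-gold product well, with its mesityl flanks mattering little. It counted N2 a poor nucleophile, its lone pair being delocalised into the pyridine ring in an amidine-like arrangement and further reduced by the electron-poor oxadiazole. It reasoned that attack had to pyramidalise N2 and sacrifice this conjugation, producing an aryl ammonium-type centre that had not yet lost a proton. With nothing in the gas phase to stabilise that localised charge, it judged the step uphill or roughly thermoneutral at best, which favoured a fairly late saddle point. It expected the five-membered endo closure also to force N2 to approach C1 at a strained angle, the alkyne having to bend within the ring plane. The methyl on C1 added slight hindrance, yet it helped to stabilise positive charge at C1 and polarised the alkyne favourably. The forecaster therefore settled on a middling barrier, above that of a free aliphatic amine, with C1-N2 well advanced at the transition state and gold slipped toward C5, stretching Au3-C1.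

OrbMol v2 aims to copy ωB97M-V/def2-TZVPD; a small network trained at that level on similar steps corrected its electronic energies. Zero-point energy is left out of the electronic energies. Gas-phase electronic energy is meant, measured from the starting form. The step faces a 21.6 kcal/mol barrier. The path began from a single initial conformer. For the barrier the guess was 20.0 kcal/mol, 1.6 kcal/mol too low. The end lies at 0.6 kcal/mol against the start, which counts as level.

The geometry at the reacting atoms comes next. C1-N2 moves from 2.26 Å in the transition state to 1.52 Å after the step. The guess of 1.90 Å for C1-N2 at the transition state was 0.36 Å too short. Au3-C5 goes from 2.27 Å before the step to 2.07 Å in the transition state and to 2.04 Å after the step, while before the step Au3-C4 is 2.03 Å, at the transition state 2.03 Å, after the step 2.04 Å. C5-C1 measures 1.26 Å at the saddle point, against 1.23 Å before the step and 1.34 Å after the step. The angle Au3-C5-C1 is 73° before the step, 109° in the transition state and 131° after the step, and the angle C4-Au3-C5 is 173° both at the transition state and after the step. Au3-C1 is 2.25 Å before the step, 2.75 Å in the transition state and 3.09 Å after the step. For Au3-C1 at the transition state the guess, 2.75 Å, equals what was computed.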